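Notes for later. The forecaster thought of the charges on seeing the structures: `c1n(nc2cc(-c3cnc(cc3)[C@](OCC(F)(F)F)([NH+:3]3CCCC3)[O-:6])ccc21)C.[nH:1]1[c:4](cccc1)=[O:7]>>[OH:6][C@]([N:3]1CCCC1)(OCC(F)(F)F)c1ncc(-c2cc3nn(C)cc3cc2)cc1.[OH:7][c:4]1[n:1]cccc1`.

Reading the drawing: O6 of the substrate carries a formal negative charge, and N3 carries a formal positive charge along with H3. In the pyridone, N1 bears H1 and C4 is double-bonded to O7. Two bonds form, O6-H1 and H3-O7, and two break, N3-H3 and N1-H1. What happens here is a proton relay via 2-pyridone that turns a zwitterionic tetrahedral adduct into the neutral form.

The forecaster judged a charge-separated species like this one to be very unfavourable on its own. It reasoned that O6 should be a strong base and that H3 should be quite acidic. The forecaster expected a large driving force from neutralising both charges, even after paying for the tautomer on the product side. It expected the reactants to be tightly bound, with N1-H1 stretched by O6 before any barrier. The forecaster concluded that the barrier should pay for little more than a reorganisation of those contacts. Zero-point and thermal corrections should shrink it further.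

For the two transfers, the forecaster reasoned that O6 should be the stronger driver, so H1 should go ahead of H3. That should leave N1-H1 clearly stretched at the transition state. Negative charge growing on the pyridone should then make O7 more basic, and that should pull H3 off N3. The forecaster pictured H3 somewhat nearer N3 or about central, with a compact and strongly coupled transition state.

Now the calculation. Behind energies and coordinates stands OrbMol v2, which is a neural network potential. Gas-phase free energy (low modes after Grimme, 1 atm and 298 K) is meant, counted from the minimum at the start of the path, unless noted; at the reactant end the molecules form a single complex.

The step as drawn carries a -0.7 kcal/mol reaction energy between the two end minima, where the products remain together as one complex. At this level and between these minima, the driving force is smaller than the forecaster expected. For the climb, the computation shows a 2.6 kcal/mol barrier, and the blind forecast of 3.0 kcal/mol for the barrier lies 0.4 kcal/mol over the calculated value. The path was traced from a single initial conformer.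

On to the geometry. The bond orders are Wiberg values, by GFN2-xTB. The reactant side has N3-H3 measuring 1.04 Å in the path's first minimum and N1-H1 at 1.05 Å at the reactant end. The product side has O6-H1 at 1.00 Å in the path's last minimum and H3-O7 at 1.00 Å at the path's product end.

Between these two pictures sits the saddle point. Around the substrate's tetrahedral carbon, the computed structure shows an N3-H3 length of 1.15 Å at the transition state and O6-H1 at 1.13 Å in the transition structure. The bond orders on that side are N3-H3 with a bond order of 0.60 and O6-H1 with a bond order of 0.54. In the pyridone, the same picture gives O7-C4 with a bond order of 1.36. The two hydrogens on the pyridone side show N1-H1 with a bond order of 0.32 and H3-O7 with a bond order of 0.28.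

Over at N1, the saddle point has an N1-H1 length of 1.39 Å at the saddle point, and the forecast of 1.35 Å for N1-H1 is 0.04 Å shorter than the calculated value. Then O7, where the computed structure has H3-O7 of length 1.38 Å at the saddle, and the guess of 1.40 Å for H3-O7 is 0.02 Å longer than the calculated value. The potential approximates ωB97M-V in def2-TZVPD. A fit to DFT on similar steps lowered the energy of the saddle point by three tenths of a kcal/mol.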